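In `OC[C:6]([S:4][CH2:8][CH:3]=[CH2:2])=[CH2:1]` the sulfur S4 carries two carbon arms. One is an allyl group, attached through the methylene C8 and ending in the terminal methylene C2. The other is the vinyl carbon C6, which bears the terminal methylene C1 and, as a spectator, a hydroxymethyl group.

Which bonds must change to reach `OC[C:6](=[S:4])[CH2:1][CH2:2][CH:3]=[CH2:8]`? C1-C2 forms and S4-C8 breaks. C6-S4 rises to a double bond, and so does C8-C3. C1-C6 drops to a single bond, and so does C3-C2. The reacting atoms form a ring of six atoms at the transition state, and the optimised shape is a boat.

How high is this saddle point, and does the answer depend on how it is quoted? A convention comes first: unless something else is named, an energy here is an electronic energy at ωB97M-V/def2-TZVP on geometries from B3LYP-D3(BJ)/def2-SVP in the gas phase, and a barrier is counted from the reactant at its lowest located minimum. Under that convention the calculation gives a barrier of 28.9 kcal/mol in electronic energy above the reactant at its lowest located minimum at ωB97M-V/def2-TZVP//B3LYP-D3(BJ)/def2-SVP in the gas phase.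

What does the zero-point energy do to it? With that term included, the result is a barrier of 28.5 kcal/mol in electronic energy with zero-point energy above the reactant at its lowest located minimum at ωB97M-V/def2-TZVP//B3LYP-D3(BJ)/def2-SVP in the gas phase.

And the thermal terms? The same saddle point has a barrier of 27.9 kcal/mol in enthalpy above the reactant at its lowest located minimum at ωB97M-V/def2-TZVP//B3LYP-D3(BJ)/def2-SVP in the gas phase.

The free energy of activation is the free energy of the transition state counted from that of the reactant, and it is the quantity that enters a rate expression. In the harmonic treatment the step shows a barrier of 29.6 kcal/mol in free energy (harmonic, 1 atm) above the reactant at its lowest located minimum at ωB97M-V/def2-TZVP//B3LYP-D3(BJ)/def2-SVP in the gas phase. At the level of the geometry itself, going from electronic energy to free energy (harmonic, 1 atm) at B3LYP-D3(BJ)/def2-SVP in the gas phase moves the barrier, counted from the reactant at its lowest located minimum, by 0.7 kcal/mol, which counts as about the same.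

Does the treatment of the low modes matter? Handled after Grimme, the computed value is a barrier of 29.2 kcal/mol in free energy (low modes after Grimme, 1 atm) above the reactant at its lowest located minimum at ωB97M-V/def2-TZVP//B3LYP-D3(BJ)/def2-SVP in the gas phase.

Does the standard state matter? Referred to the other standard state, the step has a barrier of 29.2 kcal/mol in free energy (low modes after Grimme, 1 M) above the reactant at its lowest located minimum at ωB97M-V/def2-TZVP//B3LYP-D3(BJ)/def2-SVP in the gas phase.

What do other levels say on unchanged geometries? Side by side, with the saddle point and the minima on both sides kept as optimised at B3LYP-D3(BJ)/def2-SVP, the barrier in electronic energy above the reactant at its lowest located minimum in the gas phase comes to 21.7 kcal/mol at B3LYP-D3(BJ)/def2-SVP, 22.7 kcal/mol at B3LYP/6-31G(d), 20.7 kcal/mol at B3LYP-D3(BJ)/6-31G(d) and 28.9 kcal/mol at ωB97M-V/def2-TZVP. How does each stand against the level of the geometry? Set against B3LYP-D3(BJ)/def2-SVP, B3LYP/6-31G(d)//B3LYP-D3(BJ)/def2-SVP moves the barrier, counted from the reactant at its lowest located minimum, by 1.0 kcal/mol, which counts as about the same, both in electronic energy in the gas phase. Set against B3LYP-D3(BJ)/def2-SVP, B3LYP-D3(BJ)/6-31G(d)//B3LYP-D3(BJ)/def2-SVP lowers the barrier, counted from the reactant at its lowest located minimum, by 1.1 kcal/mol, both in electronic energy in the gas phase.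

What does a surrounding medium do? For toluene, going from the gas phase to the SMD (solvation model based on density) continuum model of toluene at B3LYP-D3(BJ)/def2-SVP, in electronic energy, lowers the barrier, counted from the reactant at its lowest located minimum, by 1.4 kcal/mol. For acetonitrile in one continuum model, going from the gas phase to a conductor-like polarizable continuum model of acetonitrile at B3LYP-D3(BJ)/def2-SVP, in electronic energy, lowers the barrier, counted from the reactant at its lowest located minimum, by 1.9 kcal/mol. In the other model of acetonitrile, going from the gas phase to the SMD (solvation model based on density) continuum model of acetonitrile at B3LYP-D3(BJ)/def2-SVP, in electronic energy, lowers the barrier, counted from the reactant at its lowest located minimum, by 2.2 kcal/mol.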